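What sits on the reacting atoms of `C=[CH:6][O:5][C:9](=C)[NH2:3]>>C=[C:9]=[O:5].C=[CH:6][NH2:3]`? The one reactant has an ether oxygen, O5, between two alkene carbons: C6 carries one hydrogen and a double bond to a methylene end, and C9 carries the amino group, N3, and a double bond to a second methylene end. A carbon-nitrogen bond forms, a carbon-nitrogen bond breaks, a carbon-oxygen bond breaks and a carbon-oxygen single bond becomes a double bond: this pattern the step shares with the other members of its class, steps that start from one molecule, all from two public data sets, all recomputed alike. The class takes in which changing bonds share an atom and leaves out all else in a structure; in size the members go up to 10 non-hydrogen atoms.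

Which bonds go? C6-O5 breaks, and O5 then has C9 as its one neighbour. C9-N3 breaks as well, and the heavy atoms left on C9 are O5 and its methylene carbon.

Which bond takes their place? N3-C6 forms, between the amino nitrogen and the alkene carbon that held O5. At the saddle point the reacting atoms form a ring of four atoms: N3, C6, O5 and C9.

What comes out? One molecule gives two. C9-O5 rises to a double bond, and C9, with double bonds to O5 and to its methylene carbon, is part of ketene, `C=[C:9]=[O:5]`. C6 now bears the amino group in place of O5, in vinylamine, `C=CN`.

The geometries come from B3LYP-D3(BJ)/def2-SVP; the barriers, electronic energies in the gas phase, count from the minimum at the reactant end of the path. This step's barrier is 57.3 kcal/mol at B3LYP-D3(BJ)/def2-SVP and 56.3 kcal/mol at ωB97M-V/def2-TZVP: it moves by -1.0 kcal/mol. The class's own record, 128 steps computed alike: a median move of +1.0 kcal/mol, eight of ten from -1.4 kcal/mol to +4.9 kcal/mol: this step lies inside that span. A median move of +1.0 kcal/mol is less than the scatter around it: the allowance counts for more than the median; what carries over to a next step computed alike is the barrier at B3LYP-D3(BJ)/def2-SVP plus the class's median, with an allowance of 3.9 kcal/mol, as an estimate of the barrier at ωB97M-V/def2-TZVP: of the steps counted, eight of ten or more bear that out. This step's own barriers, 57.3 kcal/mol at B3LYP-D3(BJ)/def2-SVP and 56.3 kcal/mol at ωB97M-V/def2-TZVP, differ by 1.0 kcal/mol; the sum with the median, 58.3 kcal/mol, is 2.0 kcal/mol off, within the allowance; here the barrier at B3LYP-D3(BJ)/def2-SVP taken as it is lies nearer than the sum. This step is one of the 128 steps counted.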